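In `C=CC(=O)OC[CH:4]=[CH2:8]` the double bond runs between C4 and C8: C8 is a bare methylene end, and C4 carries the methylene that leads to the ester oxygen. In `C[C:9](=[O:6])[O:2][OH:7]` O7 bears H7 and is joined to O2; O2 sits on C9, and C9 also holds O6 and a methyl group. The other member, `FC(F)(F)[C:9](=[O:6])[O:2][OH:7]`, has a trifluoromethyl group on C9 in its place; the alkene is the same.

What has to happen? The reaction as drawn is `C=CC(=O)OC[CH:4]=[CH2:8].C[C:9](=[O:6])[O:2][OH:7]>>C=CC(=O)OC[C@@H:4]1[CH2:8][O:7]1.C[C:9]([OH:6])=[O:2]`. C8-O7 and C4-O7 form, closing a ring; O7-H7 and O7-O2 break; H7-O6 forms.

Where does the change sit? The varied group stands on C9, which stays joined to the same three atoms. C9 is next to two reacting oxygens, O2 and O6, and the group stands apart from C4 and C8.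

What should the group do to the barrier? The forecaster reasoned that the peroxy acid would act as the electrophile. It reasoned that a trifluoromethyl group would make the departing carboxylate more stable and O7 more electrophilic. It thought the methyl group would raise the barrier instead. The forecaster expected the trifluoromethyl member to have the lower barrier, and it guessed a figure for the gap.

Unless something else is named, an energy here is an electronic energy at ωB97M-V/def2-TZVP on geometries from B3LYP-D3(BJ)/def2-SVP in the gas phase and a barrier is counted from the separated molecules. On the direction, the blind forecast that the trifluoromethyl member would have the lower barrier holds: the barrier in electronic energy above the separated molecules at ωB97M-V/def2-TZVP//B3LYP-D3(BJ)/def2-SVP in the gas phase for the methyl member, 24.8 kcal/mol, is higher than that for the trifluoromethyl member, 17.3 kcal/mol. As for the size, the blind forecast of 5.0 kcal/mol for the gap by which the trifluoromethyl member would lie below the other, both barriers taken in electronic energy above the separated molecules at ωB97M-V/def2-TZVP//B3LYP-D3(BJ)/def2-SVP in the gas phase, came out 2.5 kcal/mol too small. In the calculation, the barrier in electronic energy above the separated molecules at ωB97M-V/def2-TZVP//B3LYP-D3(BJ)/def2-SVP in the gas phase of the methyl member lies 7.5 kcal/mol above that of the trifluoromethyl member.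

What do the two transition states look like? By bond order is meant the Wiberg bond order in the IAO basis, at B3LYP-D3(BJ)/def2-SVP. The transition state is early in both members.

Which bonds differ between the members? Taking O7-O2 and H7-O6 beside C9, then C8-O7, the two members are about the same in the share of its change in bond order that C8-O7 has made, the share of its change in bond order that H7-O6 has made, the share of its change in bond order that O7-O2 has made and the synchronicity, all at the transition state. Two bonds remain, C4-O7 and O7-H7. At C4, the share of its change in bond order that C4-O7 has made at the transition state of the trifluoromethyl member, 28%, is smaller than that at the transition state of the methyl member, 39%. At H7, the share of its change in bond order that O7-H7 has made at the transition state of the methyl member, 14%, is larger than that at the transition state of the trifluoromethyl member, 6%.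

How do the bonds stand inside each member? C8-O7 and C4-O7 are about equally far along at the transition state of the trifluoromethyl member, and at the transition state of the trifluoromethyl member, O7-H7 is less advanced than O7-O2. At the transition state of the methyl member, O7-O2 is further along than C8-O7, and at the transition state of the methyl member, C8-O7 is further along than O7-H7.

Where does the step end? In the calculation, the reaction energy in electronic energy between the separate, relaxed molecules of the two sides at ωB97M-V/def2-TZVP//B3LYP-D3(BJ)/def2-SVP in the gas phase for the methyl member, -49.6 kcal/mol, is higher than that for the trifluoromethyl member, -53.0 kcal/mol.

Does the barrier go with the share of its change that C4-O7 has made at the transition state?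

In this pair the lower barrier in electronic energy above the separated molecules at ωB97M-V/def2-TZVP//B3LYP-D3(BJ)/def2-SVP in the gas phase goes with the smaller share of its change in bond order that C4-O7 has made at the transition state.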